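Groups first. In `c1coc([CH2:1][OH:9])n1.COC[CH:3]=[O:7]>>c1coc([CH:1]=[O:9])n1.COC[CH2:3][OH:7]` C1 sits on an oxazole ring and carries the hydroxyl oxygen O9, with H9 on O9 and H1 on C1. C3 is an aldehyde carbon, double-bonded to O7, and its neighbour is a methylene that bears a methoxy group. So one partner is an alcohol and the other holds a carbonyl group. I mark what must change. H1 leaves C1 and lands on C3. H9 leaves O9 and lands on O7. H1-C3 forms and H9-O7 forms. H1-C1 breaks and O9-H9 breaks. C1-O9 rises to a double bond and C3-O7 drops to a single bond.

As drawn, from left to right, this step is an uncatalysed transfer of two hydrogens from an alcohol to a carbonyl group.

The forecaster pictured H1 as a hydride moving between two carbons and H9 as a proton moving between two oxygens. The forecaster reasoned that the proton motion should cost little. It argued that the hydride motion would be the expensive part. The forecaster reasoned that both carbons were of similar kind, so the bond to C1 should break and the bond to C3 should form in step. The forecaster judged the exchange near thermoneutral, so the transition state should lie near the middle of the path. The forecaster argued that a carbon-hydrogen bond would have to stretch far without charge stabilization, so that stretch should set the cost of the climb. It pictured one continuous stage through a single saddle.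

I fix my terms before I touch any number. What follows is electronic energy at B3LYP-D3(BJ)/def2-SVP in the gas phase, with each barrier counted from the complex of the two partners, wherever nothing else is named. By bond order is meant the Wiberg bond order in the IAO basis, by charge the IAO charge.

Where does the transition state lie? The transition state comes at 48% of the stretch of the path in which the bonds change. I look at the four bonds around H1 and H9 there. 48% of the way along the stretch of the path in which the bonds change, the electronic energy at B3LYP-D3(BJ)/def2-SVP in the gas phase lies 27.5 kcal/mol above the complex of the two partners; H1-C3 measures 1.34 Å (bond order 0.46), H9-O7 measures 1.20 Å (0.43), H1-C1 measures 1.36 Å (0.45), O9-H9 measures 1.18 Å (0.45).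

What does the climb cost? For that, the calculation offers a barrier that comes to 34.4 kcal/mol in electronic energy above the complex of the two partners at ωB97M-V/def2-TZVP//B3LYP-D3(BJ)/def2-SVP in the gas phase. Beside it stands a barrier that comes to 27.5 kcal/mol in electronic energy above the complex of the two partners at B3LYP-D3(BJ)/def2-SVP in the gas phase. The blind forecast of 34.0 kcal/mol for the barrier in electronic energy above the complex of the two partners at B3LYP-D3(BJ)/def2-SVP in the gas phase came out 6.5 kcal/mol too high.

How far have the bonds come at the transition state? The blind forecast that the transition state would be central holds: at the transition state the four forming and breaking bonds stand, on average, at 49% of their change in bond order; under 40% counts as early and over 60% as late, so it is central; the per cent of the stretch measures something else, the place on the way.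

And do the bonds change together or one after the other? Along the path H1-C1 and O9-H9 change together. On the sequence, the blind forecast that the two bonds would change together along the path is left without a verdict here. As for the shape of the path, the forecast that the path would run in one stage holds: along the path the bonds change in one stage.

I commit to one more look. Next I check H1-C3 and H9-O7 again, with H1-C1 and O9-H9 beside them. 95% of the way along the stretch of the path in which the bonds change, the electronic energy at B3LYP-D3(BJ)/def2-SVP in the gas phase lies 7.3 kcal/mol above the complex of the two partners; H1-C3 measures 1.11 Å (bond order 0.88), H9-O7 measures 0.98 Å (0.78), H1-C1 measures 1.98 Å (0.04), O9-H9 measures 1.67 Å (0.09).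

The point at 95% of that stretch is not the path's end: its energy stands 6.3 kcal/mol above the minimum at the product end of the path. Overall, the calculation gives a reaction energy that comes to 1.0 kcal/mol in electronic energy between the minima at the two ends of the path at B3LYP-D3(BJ)/def2-SVP in the gas phase.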